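Let us begin with what stands on the board. The methyl member is drawn like this: `C[C:4]1=[C:7](C)[N:9](c2ccccc2)[C:5](=[O:2])[C:10]1=O>>C[C:4](/[C:7](C)=[N:9]/c1ccccc1)=[C:10]=O.[C-:5]#[O+:2]`. On the left we have a five-membered ring made of N9, C5, C10, C4 and C7. N9 carries a phenyl group, C7 carries a methyl group, and C5 and C10 are two carbonyl carbons joined to each other. On the right, N9-C5 and C5-C10 both break, and C5 leaves with O2 as carbon monoxide. C5-O2 rises to a triple bond, N9-C7 rises to a double bond, C4-C7 drops to a single bond, and C10-C4 rises to a double bond, which leaves C10 as the middle carbon of a ketene. The other member is `COC(=O)[C:4]1=[C:7](C)[N:9](c2ccccc2)[C:5](=[O:2])[C:10]1=[O:6]`. It has the same ring with one change: a methoxycarbonyl group stands on C4 in place of the methyl group. C4 neither gains nor loses a neighbour, and it sits next to C10, which loses C5.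

What should this change do? The forecaster reasoned that the ester group would conjugate with the ring double bond in the reactant, and that this alone would raise the barrier. The forecaster pictured partial negative charge developing on the fragment that becomes the ketene. An ester carbonyl should spread that charge over its own oxygen, whereas a methyl group would disfavour charge next to it. The forecaster expected the two effects to cancel in part. It reasoned that the stabilisation at the transition state should outweigh the stabilisation in the reactant, so the methoxycarbonyl member should have the lower barrier. The forecaster guessed a figure for the gap as well.

What follows is electronic energy at ωB97M-V/def2-TZVP on geometries from B3LYP-D3(BJ)/def2-SVP in the gas phase wherever nothing else is named, with each barrier counted from the minimum at the reactant end of the path. The blind forecast that the methoxycarbonyl member would have the lower barrier holds: the barrier in electronic energy above the minimum at the reactant end of the path at ωB97M-V/def2-TZVP//B3LYP-D3(BJ)/def2-SVP in the gas phase for the methoxycarbonyl member, 41.0 kcal/mol, is lower than that for the methyl member, 43.8 kcal/mol. Side by side, the barrier in electronic energy above the minimum at the reactant end of the path at ωB97M-V/def2-TZVP//B3LYP-D3(BJ)/def2-SVP in the gas phase of the methyl member lies 2.8 kcal/mol above that of the methoxycarbonyl member. As for the size, the blind forecast of 1.5 kcal/mol for the gap by which the methoxycarbonyl member would lie below the other, both barriers taken in electronic energy above the minimum at the reactant end of the path at ωB97M-V/def2-TZVP//B3LYP-D3(BJ)/def2-SVP in the gas phase, came out 1.3 kcal/mol too small, which counts as a hit.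

Now we go to the saddle points. Before we read them, the charges are IAO charges and the bond orders are of Wiberg's kind, in the IAO basis, at B3LYP-D3(BJ)/def2-SVP. Where on the path do they sit? The transition state is late in both members. Next we ask about the two bonds that break, N9-C5 and C5-C10, and about the charges on N9 and C5. The two members are about the same in the share of its change in bond order that N9-C5 has made, the share of its change in bond order that C5-C10 has made, the charge on N9 and the charge on C5, all at the transition state. What about C10, the atom beside the group on C4? The charge on C10 at the transition state of the methoxycarbonyl member, 0.47 e, is more positive than that at the transition state of the methyl member, 0.44 e. And where does the step end? The reaction energy in electronic energy between the minima at the two ends of the path at ωB97M-V/def2-TZVP//B3LYP-D3(BJ)/def2-SVP in the gas phase for the methyl member, 27.9 kcal/mol, is higher than that for the methoxycarbonyl member, 23.4 kcal/mol. The geometries come with energies of their own, and we can put those on the board beside the others. The methyl member has a 45.4 kcal/mol barrier in electronic energy above the minimum at the reactant end of the path at B3LYP-D3(BJ)/def2-SVP in the gas phase for the methyl member. The methoxycarbonyl member has a 43.1 kcal/mol barrier in electronic energy above the minimum at the reactant end of the path at B3LYP-D3(BJ)/def2-SVP in the gas phase for the methoxycarbonyl member.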